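The forecaster had the drawn structures, the bonds that change, the boat shape asked about, and the level and medium. It had no number from the calculation. The starting material is `CC(=O)O/[CH:9]=[CH:4]/[CH2:6][O:8][CH:1]=[CH2:2]`, and the product is `CC(=O)O[C@H:9]([CH2:2][CH:1]=[O:8])[CH:4]=[CH2:6]`. In the drawing, an oxygen, O8, links a vinyl group made of C1 and C2 to an allyl chain made of C6, C4 and C9, and C9 carries an acetoxy group. To reach the product, C2-C9 forms and O8-C6 breaks. The double bonds move over as well: C1-O8 rises to a double bond and C6-C4 rises to a double bond, while C2-C1 drops to a single bond and C4-C9 drops to a single bond. The product is an aldehyde with a terminal vinyl group, and the acetoxy group still sits on C9.

The forecaster reasoned that the step is a sigmatropic shift running through a cyclic array of the reacting atoms. It expected the boat arrangement to suffer from eclipsing between the two fragments, and it expected that penalty to push the barrier up. The forecaster thought the oxygen lone pair of the acetoxy group could steady positive character on the allyl side as the carbon-oxygen bond stretches, which should take something off the barrier. The forecaster judged that the ester carbonyl would partly cancel that help. For the geometry, the forecaster expected the new carbon-carbon contact to be the longer of the two partial bonds, and it thought the boat would spread apart to relieve the eclipsing. The forecaster pictured both partial bonds as roughly midway between bonded and nonbonded, so it guessed a central transition state.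

Now to the optimised saddle point, where the reacting atoms form a ring of six atoms in a boat shape. It carries a single imaginary frequency of 404i cm-1. The carbon-oxygen bond starts from an O8-C6 distance of 1.42 Å at the reactant end of the path. At the top of the path the structure has an O8-C6 distance of 2.03 Å at the transition state. On this bond, the forecast of 2.00 Å for O8-C6 is 0.03 Å shorter than the calculated value and counts as a hit. The carbon-carbon contact is the next thing to look at, and the geometry shows a C2-C9 distance of 2.42 Å. The forecast of 2.30 Å for C2-C9 is 0.12 Å shorter than the calculated value and counts as a hit. Once the step is over, the product has a C2-C9 distance of 1.53 Å at the product end of the path.

How far has each bond come at that point? A word on terms: by bond order is meant the Wiberg bond order in the IAO basis, by charge the IAO charge, at B3LYP-D3(BJ)/def2-SVP. The two partial bonds show a bond order of 0.35 for O8-C6 at the transition state and a bond order of 0.28 for C2-C9. Counted as progress, O8-C6 stands at 63% of its change in bond order, and C2-C9 stands at 29% of its change in bond order. In the sequence of events, along the path C2-C9 lags behind O8-C6, and along the path the bonds change in one stage. Averaged over the pair, the two forming and breaking bonds have made 46% of their change in bond order on average at the transition state. As to where the saddle point lies on the path, the blind forecast that the transition state would be central holds: this is a central transition state.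

What does the step cost and what does it give back? The convention comes in here: unless something else is named, an energy here is an electronic energy at ωB97M-V/def2-TZVP on geometries from B3LYP-D3(BJ)/def2-SVP in the gas phase, and a barrier is counted from the minimum at the reactant end of the path. From end to end the rearrangement comes with a -17.0 kcal/mol reaction energy in electronic energy between the minima at the two ends of the path at ωB97M-V/def2-TZVP//B3LYP-D3(BJ)/def2-SVP in the gas phase. The method used for the geometry itself yields a 29.8 kcal/mol barrier in electronic energy above the minimum at the reactant end of the path at B3LYP-D3(BJ)/def2-SVP in the gas phase. A second functional returns a 37.2 kcal/mol barrier in electronic energy above the minimum at the reactant end of the path at M06-2X/def2-TZVP//B3LYP-D3(BJ)/def2-SVP in the gas phase. The reference method of this account arrives at a 35.7 kcal/mol barrier in electronic energy above the minimum at the reactant end of the path at ωB97M-V/def2-TZVP//B3LYP-D3(BJ)/def2-SVP in the gas phase. Against that figure, the blind forecast of 33.0 kcal/mol for the barrier in electronic energy above the minimum at the reactant end of the path at ωB97M-V/def2-TZVP//B3LYP-D3(BJ)/def2-SVP in the gas phase lies 2.7 kcal/mol under the calculated value.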